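Note to self on the calibration case of the ylide and the alkene. What the forecaster could see: the drawn structures, the list of bonds that change, the level and the medium. What it could not see: any calculated length, bond order or energy. The whole reaction is `COc1ccc([C:2]#[N+:1][CH2-:8])cc1.N#CC[CH:3]=[CH2:5]>>COc1ccc([C:2]2=[N:1][CH2:8][C@@H:3](CC#N)[CH2:5]2)cc1`. To fix the names, partner A is `[CH2-:8][N+:1]#[C:2]c1ccc(OC)cc1`, which bears N1, C2 and C8, and partner B is `[CH2:5]=[CH:3]CC#N`, which bears C3 and C5. From the drawing alone: C8 carries the formal negative charge, N1 the formal positive charge, and C2 bears the methoxyphenyl ring. On the alkene, C5 is the terminal methylene end and C3 bears the cyanomethyl group. C2-C5 forms and C8-C3 forms, and the product `COc1ccc(C2=NC[C@@H](CC#N)C2)cc1` has a five-membered ring.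

Now the forecast. The forecaster reasoned that the ylide is a nucleophilic dipole with high-lying electrons, and that the methoxyphenyl group pushes further density into it. It reasoned that the cyano group stands one saturated carbon away from the double bond, so the orbital gap should not be especially narrow. The electronic barrier was expected to be moderate. The forecaster thought that the entropic cost of joining two molecules in the gas phase would come on top of that. On the geometry, the forecaster judged C5 the more accessible terminus and C2 the more electrophilic end of the dipole (probably a mistake, as in such a nitrile ylide that carbon is usually the nucleophilic end), so on that view C2-C5 should be the more advanced of the two new bonds. C8-C3 was expected to come along more slowly, since the forecaster pictured C3 as the more hindered carbon. The forecaster argued that a highly reactive dipole and long forming bonds should put the transition state early on the path.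

On to the optimised saddle point, geometry to begin with. The carbon-carbon contact at the aryl-bearing end of the dipole comes out as C2-C5 at 2.40 Å at the transition state. The forecast of 2.20 Å for C2-C5 is 0.20 Å shorter than the calculated value. At the methylene end of the dipole the structure has C8-C3 at 2.56 Å. For this second distance, the forecast of 2.50 Å for C8-C3 is 0.06 Å shorter than the calculated value and counts as a hit.

How far along are the bonds? A convention is needed: by bond order is meant the Wiberg bond order in the IAO basis, by charge the IAO charge, at B3LYP-D3(BJ)/def2-SVP. With that, C2-C5 stands at 24% of its change in bond order at the transition state, and C8-C3 stands at 22% of its change in bond order. As for where the saddle point lies on the path, the blind forecast that the transition state would be early holds: the saddle point is early.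

Energies come next, and again a convention: unless something else is named, an energy here is a free energy (harmonic, 1 M) at M06-2X/def2-TZVP on geometries from B3LYP-D3(BJ)/def2-SVP in the gas phase, and a barrier is counted from the separated molecules. In the calculation the two molecules meet a barrier in free energy (harmonic, 1 M) above the separated molecules at M06-2X/def2-TZVP//B3LYP-D3(BJ)/def2-SVP in the gas phase that comes to 16.7 kcal/mol. Regarding that height, the blind forecast of 17.0 kcal/mol for the barrier in free energy (harmonic, 1 M) above the separated molecules at M06-2X/def2-TZVP//B3LYP-D3(BJ)/def2-SVP in the gas phase lies 0.3 kcal/mol over the calculated value and counts as a hit.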